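`CC(=O)N(C)[C:5]1=[CH:2][CH2:8][C:4](=O)[O:1][CH2:9]1`

The bonds to break are C8-C4 and C9-O1, in the reaction `CC(=O)N(C)[C:5]1=[CH:2][CH2:8][C:4](=O)[O:1][CH2:9]1>>CC(=O)N(C)[C:5]([CH:2]=[CH2:8])=[CH2:9].O=[C:4]=[O:1]`.

As drawn, from left to right, this step is a retro-hetero-Diels-Alder loss of carbon dioxide from a 3,6-dihydro-2-pyranone to a diene.

What is the starting molecule? `CC(=O)N(C)[C:5]1=[CH:2][CH2:8][C:4](=O)[O:1][CH2:9]1` holds a six-membered ring of five carbons and one oxygen: O1 is bonded to C4 and C9, C4 to C8, C8 to C2, C2 to C5 by a double bond, and C5 to C9. C4 is the carbonyl carbon of the ester group, with a second oxygen doubly bonded to it.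

What sits at the reacting atoms? C5 carries a nitrogen, and that nitrogen bears a methyl group and an acetyl group. C2 holds one hydrogen; C8 and C9 hold two each.

Does any new bond join two atoms that were apart? No such bond appears in the drawing.

What becomes of the bonds that remain? C8-C2 rises to a double bond, C5-C9 rises to a double bond, and C2-C5 drops to a single bond. This gives `[CH2:8]=[CH:2][C:5](=[CH2:9])N(C)C(C)=O`, a diene with C8 and C9 as its methylene ends. O1-C4 rises to a double bond, and C4 stands with its two oxygens as `O=C=O`.

As its zero a barrier has the reactant at its lowest located minimum; the barriers told here are electronic energies, all at B3LYP-D3(BJ)/def2-SVP; the structures are the gas-phase ones throughout, and a solvent model is laid on them in single-point calculations.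

In the gas phase this step's barrier is 42.2 kcal/mol; in a conductor-like polarizable continuum model of toluene it is 41.0 kcal/mol; that makes a shift of -1.2 kcal/mol.

With 493 steps of this class counted, the median shift of the barrier is -1.2 kcal/mol; eight of ten lie between -2.2 kcal/mol and -0.4 kcal/mol; this step, itself counted, lies within that span.

For a further step that belongs to this class, the class's rule gives that step's barrier in the conductor-like model of toluene as the one in the gas phase less 1.2 kcal/mol, plus or minus 1.0 kcal/mol (so far does the span reach from its median); that margin is on the change of medium alone; at 1.0 kcal/mol the margin is over half of the median's 1.2 kcal/mol: the rule says which way the barrier shifts rather than how far.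

For the step at hand, 42.2 kcal/mol less 1.2 kcal/mol gives 41.0 kcal/mol, the very value computed in the conductor-like model of toluene, to the tenth; the barrier in the gas phase, left as it is, lies 1.2 kcal/mol from the value computed in the conductor-like model of toluene.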